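`[Pd+:1]<-1([c:2]2c(OC)cc3[nH]c(C)c(-c4ccc(cc4F)F)c(=O)c3c2)(<-[P:5](C)(C)C)(<-[CH2:6]=[CH:3]1C(=O)OC)<-[P:4](C)(C)C`

Next to Pd1 sit the aryl carbon C2, the alkene C3-C6 with a methyl ester on C3, and the phosphorus atoms P4 and P5, and you asked how steep the step is from there. Here is the step: `[Pd+:1]<-1([c:2]2c(OC)cc3[nH]c(C)c(-c4ccc(cc4F)F)c(=O)c3c2)(<-[P:5](C)(C)C)(<-[CH2:6]=[CH:3]1C(=O)OC)<-[P:4](C)(C)C>>[Pd+:1]<-1<-2([C@H:3]([CH2:6][c:2]32c(cc2[nH]c(C)c(-c4ccc(F)cc4F)c(c2[cH]13)=O)OC)C(OC)=O)(<-[P:5](C)(C)C)<-[P:4](C)(C)C`

In the starting complex Pd1 bears two trimethylphosphine ligands. The drawing shows an insertion of an alkene into a bond between cationic palladium and an aryl carbon. In the drawing C2-C6 forms while Pd1-C6 breaks and Pd1-C2 loosens. The neural network potential OrbMol v2 produced structures and energies. At the start C2 stands across Pd1 from P4, at the end C3 from P5; forms with the ligands rearranged were left out. This is one step of the cycle, from a complex treated as formed. The system carries a single positive charge in all, and no counterion was included. The alkene starts near the plane of the other ligands, so no turn from an upright form is in the barrier.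

The forecaster saw the drawing, the kind of step, the method and a note on the starting form, and no number. The forecaster read the migration as the aryl going to the unsubstituted end of the alkene while the metal kept the carbon with the ester, the natural sense for an acrylate, whose terminal carbon is the electrophilic one. It judged that the strong donor facing the aryl weakened the metal-aryl bond and that the positive charge made the alkene more electrophilic, and both helped the migration. Against that, it weighed that both phosphines stayed on the metal and opened no site, that the metal held the ester-bearing alkene firmly, and that the electron-rich aryl flanked by methoxy had to tilt out of the plane. It settled on a moderate barrier from that balance. For the product it set a new carbon-carbon bond and a metal-alkyl bond against the lost metal-aryl bond and alkene pi bond, and it took the contact refilling the vacant site as weaker than the alkene's hold, which kept the release of energy modest. It placed the saddle point early to central, with the aryl still bridged and its bond to the metal stretched only a little.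

Now to what the calculation found, taking the forming bond first. C2-C6 is 2.63 Å at the outset, 2.08 Å at the top and 1.52 Å at the finish. The guess for C2-C6 at the saddle point, 2.03 Å, turned out 0.05 Å too short. At the outset Pd1-C2 is 2.05 Å, at the top 2.12 Å. For Pd1-C2 at the saddle the guess came to 2.14 Å, 0.02 Å too long. At the outset Pd1-C6 is 2.41 Å, at the top 2.41 Å, at the finish 2.71 Å. Pd1-C3 is 2.17 Å at the top and 2.10 Å at the finish. C3-C6 moves from 1.35 Å through 1.41 Å at the top to 1.52 Å. At the end the ring that moved is held side-on by Pd1, through C2 and a neighbouring carbon, drawn as two arrows. Pd1-P4 is 2.41 Å at the outset, 2.33 Å at the top and 2.26 Å at the finish. OrbMol v2 approximates ωB97M-V/def2-TZVPD, and a small network taught at that level on similar steps corrected the electronic energies. Pd1-P5 is 2.29 Å at the outset, 2.31 Å at the top and 2.39 Å at the finish. Barriers are counted from the starting form, as gas-phase electronic energy. Your answer is that the step needs a climb of 4.6 kcal/mol to the saddle point. The barrier rests on one starting conformer. For the barrier the forecast stood at 19.0 kcal/mol, 14.4 kcal/mol too high. The finish then has a barrier that comes to 26.5 kcal/mol for the way back. The step ends 21.9 kcal/mol below its start. On the end minus the start the forecaster gave -9.0 kcal/mol, which is 12.9 kcal/mol too high.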